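`Fc1ccc([C@H:9]2[CH:8]=[CH:4][S:1]2)cc1>>Fc1ccc(/[CH:9]=[CH:8]/[CH:4]=[S:1])cc1`

`Br[C@H:9]1[CH:8]=[CH:4][S:1]1>>Br/[CH:9]=[CH:8]/[CH:4]=[S:1]`

Each of the two reactions drawn here, read from left to right, is a four-electron ring opening of a 2H-thiete.

The 4-fluorophenyl member and the bromo member share the same four-membered ring, made of one sulfur atom and three carbon atoms. In each reactant, S1 is joined by single bonds to C4 and to C9, C4 and C8 share the ring's double bond, and C8 is joined to C9 by a single bond. C9 is the saturated ring carbon and carries one hydrogen and one further group. In both reactions S1-C9 breaks, and no new bond forms between two atoms that were apart. S1-C4 rises to a double bond, C8-C9 rises to a double bond, and C4-C8 drops to a single bond. The ring thus becomes an open chain running S1, C4, C8, C9. The one group that is changed is the one on C9: a 4-fluorophenyl group in the 4-fluorophenyl member and a bromine atom in the bromo member. It sits directly on an atom that loses a bond. Each product is an open-chain unsaturated thioaldehyde, with sulfur doubly bonded to C4 at one end and the changed group on C9 at the other, drawn trans to C4 across C8-C9.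

The kind of energy and the medium stay the same throughout: electronic energy, in the gas phase; no lower barrier is named where the two lie within 1.0 kcal/mol; the two barriers have one kind of zero: the reactant at its lowest located minimum; each structure is the one optimised at B3LYP-D3(BJ)/def2-SVP, whatever the level of its energy.

The 4-fluorophenyl member's barrier stands at 13.4 kcal/mol and the bromo member's at 17.4 kcal/mol at B3LYP/def2-SVP; the gap is 4.0 kcal/mol, and the lower barrier is the 4-fluorophenyl member's.

The barriers at B3LYP-D3(BJ)/def2-SVP are 14.0 kcal/mol for the 4-fluorophenyl member and 17.6 kcal/mol for the bromo member; the gap is 3.6 kcal/mol, and the lower barrier is the 4-fluorophenyl member's.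

From B3LYP/def2-SVP to B3LYP-D3(BJ)/def2-SVP the 4-fluorophenyl member's barrier moves by +0.6 kcal/mol and the bromo member's by +0.2 kcal/mol; taken as the bromo member's barrier less the 4-fluorophenyl member's, the gap is +4.0 kcal/mol at B3LYP/def2-SVP and +3.6 kcal/mol at B3LYP-D3(BJ)/def2-SVP, a move of 0.4 kcal/mol.

Taking the counted pairs of the class together, 54 pairs of 45 reactions, the same change of level moves a barrier by 0.5 kcal/mol in the median and a pair's gap by 0.2 kcal/mol, sizes without sign; eight of ten gaps move by 0.6 kcal/mol or less; among the 38 pairs with a called gap at B3LYP/def2-SVP the order is the same at B3LYP-D3(BJ)/def2-SVP for 37, the other way round for none and too close to call for 1; the count holds this pair too.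

Turning to a further pair of the class, take the gap at B3LYP/def2-SVP as the estimate of the gap at B3LYP-D3(BJ)/def2-SVP, usually to within 0.6 kcal/mol; a single barrier is another matter: its median move, 0.5 kcal/mol, is at least twice the gap's, 0.2 kcal/mol; these numbers are on the change of level alone, not on how true either level is.

This pair's own move of the gap, 0.4 kcal/mol, lies within the 0.6 kcal/mol of eight in ten; the pair's order holds: the 4-fluorophenyl member has the lower barrier at B3LYP/def2-SVP and at B3LYP-D3(BJ)/def2-SVP.

How often such an estimate holds was counted on some computed cases of the class; for further cases it may hold less often.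

B3LYP-D3(BJ)/def2-SVP puts the barriers too low: on the same geometries ωB97M-V/def2-TZVP gives 21.6 kcal/mol for the 4-fluorophenyl member and 24.7 kcal/mol for the bromo member.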